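`Fc1ccccc1-c1cccc([C:4]2=[CH:3][C:9](=[O:10])[C:2](=[O:7])[O:6]2)c1`

The bonds to be broken are O6-C2 and C2-C9, in `Fc1ccccc1-c1cccc([C:4]2=[CH:3][C:9](=[O:10])[C:2](=[O:7])[O:6]2)c1>>Fc1ccccc1-c1cccc([C:4]([CH:3]=[C:9]=[O:10])=[O:6])c1.[C-:2]#[O+:7]`.

The step drawn here, read from left to right, is a loss of carbon monoxide from a furan-2,3-dione to an alpha-oxoketene.

Note to self, reactant side: `O=C1C=C(c2cccc(-c3ccccc3F)c2)OC1=O` is a five-membered ring of one oxygen and four carbons, with two adjacent carbonyl groups and one carbon-carbon double bond. The product side holds two molecules, the open-chain `O=C=CC(=O)c1cccc(-c2ccccc2F)c1` and `[C-]#[O+]`.

Nothing has to be made between atoms that start apart: no pair unbonded in the reactant is bonded in the products, and every new bond on the right is a new double or triple bond between atoms that were already neighbours.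

O6 is the ring oxygen, and with O6-C2 gone it is bonded to C4 alone. O6-C4 rises to a double bond, the ketone carbonyl of the open chain. C3-C4 drops to a single bond. C9-C3 rises to a double bond, and C9 ends with double bonds to C3 and O10. C2 loses both of its ring bonds, and C2-O7 rises to a triple bond, with a formal minus charge on C2 and a formal plus charge on O7.

C2 and O7 make up the carbon monoxide; O6, C4, C3, C9 and O10 make up the chain of the other product. C4 carries a phenyl ring whose meta position bears an ortho-fluorophenyl group. C3 carries one hydrogen.

Geometries, harmonic frequencies and energies are all computed at B3LYP-D3(BJ)/def2-SVP in the gas phase; the two reaction energies told here are taken between the separate, relaxed molecules of the two sides, as the product side's energy less the reactant side's; throughout this class one molecule becomes two; each species counts as an ideal gas at 1 atm, 298.15 K.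

In electronic energy the reaction energy is 22.4 kcal/mol, in free energy 6.3 kcal/mol: this step's correction comes to -16.1 kcal/mol.

-13.4 kcal/mol is the entropy term by itself: splitting one molecule into two trades vibration for translation and rotation; beside the entropy term stands -2.7 kcal/mol of zero-point energy and thermal enthalpy.

Whatever the class, over 8,144 computed steps in which one molecule becomes two, the largest with 24 non-hydrogen atoms, the corrections centre on a median of -15.1 kcal/mol, with four in five between -17.1 kcal/mol and -13.3 kcal/mol; a step of an unknown class can go by this: take 15.1 kcal/mol off its electronic reaction energy, give or take 2.0 kcal/mol. The margin is too narrow for some kinds of splitting, though, which take off about 18 kcal/mol.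

Among 350 counted steps of this class the median correction is -15.7 kcal/mol; -16.2 kcal/mol to -14.9 kcal/mol holds four in five; the step told here stands inside that range.

To estimate the reaction energy in free energy of a further step of this class, take 15.7 kcal/mol off its electronic reaction energy and allow 0.8 kcal/mol, as far as that range reaches from the median; both margins are on the correction between the two kinds of energy, neither on the level's own error.

Here the rule by the count of molecules yields 7.3 kcal/mol and the calculation 6.3 kcal/mol: a gap of 1.0 kcal/mol, inside that rule's margin of 2.0 kcal/mol.

The class's rule, worked likewise: 22.4 kcal/mol less 15.7 kcal/mol gives 6.7 kcal/mol, 0.4 kcal/mol from the computed 6.3 kcal/mol, inside the class's margin of 0.8 kcal/mol; here the class's rule comes nearer. B3LYP-D3(BJ)/def2-SVP puts this step's electronic reaction energy too high: on the same geometries ωB97M-V/def2-TZVP gives +14.4 kcal/mol.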